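Which bonds have to be made and broken in `C[C:3](C)=[N+:6]=[N-:8].C/[CH:5]=[CH:9]/C1OCCO1>>C[C:3]1(C)[N:6]=[N:8][C@@H:5](C)[C@@H:9]1C1OCCO1`? Two bonds form, C3-C9 and N8-C5. No bond breaks outright, but C3-N6 drops to a single bond, and so does C9-C5. Now read the atoms, as you should every time. C3 carries two methyl groups, C5 carries one methyl group, and C9 carries a five-membered ring with two oxygens in it. What do you end up with? The product holds a new five-membered ring, and its two neighbouring nitrogen atoms are joined by a double bond. The step drawn here, read from left to right, is a 1,3-dipolar cycloaddition of a diazo compound to an alkene.

Where do the structures come from? The saddle point and the minima on both sides were optimised at B3LYP-D3(BJ)/def2-SVP, and every other level you meet today is a single point on those structures. Two questions are open for you. How high is the barrier, and how far does that number differ from level to level? Here the level is B3LYP-D3(BJ)/def2-SVP in the gas phase, energies are told in electronic energy and a barrier is measured from the separated molecules, save where something else is named.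

Start with the geometry's own level. At the saddle point the calculation finds an 8.3 kcal/mol barrier at B3LYP-D3(BJ)/def2-SVP in the gas phase, in electronic energy, above the separated molecules. For the step as a whole you have a reaction energy of -39.3 kcal/mol at B3LYP-D3(BJ)/def2-SVP in the gas phase, in electronic energy, between the separate, relaxed molecules of the two sides.

What happens when you remove the dispersion term? You are left with a 17.4 kcal/mol barrier at B3LYP/def2-SVP//B3LYP-D3(BJ)/def2-SVP in the gas phase, in electronic energy, above the separated molecules. The two sides of the step now stand at a reaction energy of -30.3 kcal/mol at B3LYP/def2-SVP//B3LYP-D3(BJ)/def2-SVP in the gas phase, in electronic energy, between the separate, relaxed molecules of the two sides. At B3LYP-D3(BJ)/def2-SVP, in electronic energy, the D3(BJ) dispersion term lowers the barrier, counted from the separated molecules, by 9.1 kcal/mol.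

Now take a different level on those same structures. Here you read a 13.9 kcal/mol barrier at M06-2X/def2-TZVP//B3LYP-D3(BJ)/def2-SVP in the gas phase, in electronic energy, above the separated molecules. Across the whole step you find a reaction energy of -41.5 kcal/mol at M06-2X/def2-TZVP//B3LYP-D3(BJ)/def2-SVP in the gas phase, in electronic energy, between the separate, relaxed molecules of the two sides. And the shift? Set against B3LYP-D3(BJ)/def2-SVP, M06-2X/def2-TZVP//B3LYP-D3(BJ)/def2-SVP raises the barrier, counted from the separated molecules, by 5.6 kcal/mol; both barriers are in electronic energy in the gas phase.

One level remains for you. It yields an 11.9 kcal/mol barrier at ωB97M-V/def2-TZVP//B3LYP-D3(BJ)/def2-SVP in the gas phase, in electronic energy, above the separated molecules. Its figure for the whole step is a reaction energy of -46.1 kcal/mol at ωB97M-V/def2-TZVP//B3LYP-D3(BJ)/def2-SVP in the gas phase, in electronic energy, between the separate, relaxed molecules of the two sides. What is the shift this time? Set against B3LYP-D3(BJ)/def2-SVP, ωB97M-V/def2-TZVP//B3LYP-D3(BJ)/def2-SVP raises the barrier, counted from the separated molecules, by 3.6 kcal/mol; both barriers are in electronic energy in the gas phase.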